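Two bonds have to break in `C[C@H:9]1[CH:2]=[C:3](c2ccc(Br)cc2)[CH2:5][C:6](=O)[O:8]1>>C/[CH:9]=[CH:2]\[C:3](c1ccc(Br)cc1)=[CH2:5].O=[C:6]=[O:8]`: C5-C6 and C9-O8, and no bond forms between atoms that were unbonded in the reactant. As drawn, from left to right, this step is a retro-hetero-Diels-Alder loss of carbon dioxide from a 3,6-dihydro-2-pyranone to a diene. The reactant is a six-membered cyclic ester whose ring runs C9, C2, C3, C5, C6, O8 and back to C9. C6 carries the carbonyl oxygen outside the ring, and C5, lying between C6 and C3, is a methylene carbon with two hydrogens. C9 carries a methyl group and one hydrogen, and it is the one stereocentre of the reactant. C2 bears one hydrogen and is doubly bonded to C3, and C3 carries a phenyl group with bromine in the para position. Once C5-C6 and C9-O8 are broken, C6 and O8 belong to carbon dioxide `O=[C:6]=[O:8]`, in which O8-C6 rises to a double bond. The four carbons C5, C3, C2 and C9 make up the diene `[CH2:5]=[C:3](/[CH:2]=[CH:9]\C)c1ccc(Br)cc1`: C5-C3 rises to a double bond, C2-C9 rises to a double bond, and C3-C2 drops to a single bond. The stereocentre at C9 is gone in the product, where C2-C9 is drawn with the methyl group and C3 cis to each other. The level is B3LYP-D3(BJ)/def2-SVP throughout, and the kind of energy is electronic; as its zero a barrier has the reactant at its lowest located minimum; nothing was optimised in a solvent model: the gas-phase geometries are kept, and the energy in such a model is computed on them as they are. The barrier of this step is 42.3 kcal/mol in the gas phase, 40.6 kcal/mol in a conductor-like polarizable continuum model of toluene: a change of -1.7 kcal/mol. In the class as counted, 493 steps, the shift of the barrier has -1.2 kcal/mol as its median and -2.2 kcal/mol to -0.4 kcal/mol as the span of eight in ten; this step belongs to those counted and lies within that span. As for a further step of this class, take 1.2 kcal/mol off its barrier in the gas phase to estimate the one in the conductor-like model of toluene, in most cases within 1.0 kcal/mol, the span's greatest distance from the median; the margin tells how well the one medium's barrier can stand in for the other's, nothing on the continuum model's accuracy; more than half of the median shift is margin here (1.0 kcal/mol of 1.2 kcal/mol): the direction carries to a further step, the size much less so. With this step's own numbers the rule reads 42.3 kcal/mol less 1.2 kcal/mol, or 41.1 kcal/mol, and the calculation in the conductor-like model of toluene has 40.6 kcal/mol, a distance of 0.5 kcal/mol, inside the margin; had nothing been taken off, 1.7 kcal/mol would lie between the two.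

How often such an estimate holds was counted on some computed cases of the class; for further cases it may hold less often.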